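On both sides of this step the amide, the isoxazole with its isobutyl group, the ring fluorine and the methyl ester stay as they are, and those are the parts of the molecule you and I spend our days on. Here is the step. `[Pd+:6]<-1<-2(<-[P:2](CC[P:5]1(C(C)C)C(C)C)(C(C)C)C(C)C)([c:1]1cc(ccc1F)NC(=O)c1cc(CC(C)C)on1)<-[CH2:3]=[CH:4]2C(OC)=O>>[Pd+:6]<-1<-2<-3(<-[P:2](CC[P:5]3(C(C)C)C(C)C)(C(C)C)C(C)C)[C@H:4](C(OC)=O)[CH2:3][c:1]13[cH]2c(NC(c1cc(on1)CC(C)C)=O)ccc3F`. What happens here is the shift of an aryl carbon from cationic palladium to a bound alkene. Pd6 holds C1 of the aryl ring, the alkene carbons C3 and C4 of the acrylate, and the phosphorus atoms P2 and P5. The ring carries its fluorine on the carbon beside C1 and the amide nitrogen on a carbon meta to C1, while the ester sits on C4 and C3 is the bare end of the alkene. At the start Pd6 carries bis(diisopropylphosphino)ethane. Behind energies and geometries stands OrbMol v2 (a neural network potential). The whole bears one positive charge, with no counterion. As drawn, C1-C3 forms, Pd6-C3 breaks, C3-C4 drops from a double to a single bond and Pd6-C1 loosens. In the final form C3 links the ring to C4, and C4 carries Pd6 and the ester. At the start C1 stands across Pd6 from P2, at the end C4 from P5, and no rearranged form was examined. At the start the alkene already lies near the plane of the other ligands, and the cost of turning it from an upright form is not counted. At the end the ring that moved is held side-on by Pd6, through C1 and a neighbouring carbon, drawn as two arrows.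

The forecaster had the drawing, the kind of step, the method and a note on the starting form, but no number. The forecaster reasoned that the electron-rich diphosphine, with P2 across from C1, weakened the metal-aryl bond, while the positive charge made the metal electrophilic and activated the acrylate well. The starting position of the alkene counted as a help, with no costly rotation owed before the aryl moved, and the forecaster judged that this lowered the barrier against an upright alkene. The ester was thought to steer the aryl to the unsubstituted end, C3, leaving the metal on C4 next to the ester, the electronically favoured sense for an electron-poor alkene. The pi-rich face of the ipso carbon was taken to make the shift easier than an alkyl shift, the fluorine to cost only a slight loss of nucleophilicity, the remote amide to matter little, and the isopropyl groups to push C1 and the alkene together. The saddle point was pictured as a tight arrangement of Pd6, C1, C3 and C4, with Pd6-C1 stretched only modestly, the ipso carbon staying bonded while it bridged. The end was read as a net gain, a carbon-carbon sigma bond and a metal-alkyl bond taken in exchange for a pi bond and a metal-aryl bond, with the side-on hold on the arene recovering some stabilisation at the vacant site.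

Now the path itself, as computed. C1-C3 is 2.68 Å at the start, 2.03 Å at the saddle and 1.51 Å at the end. The guess for C1-C3 at the saddle point, 2.05 Å, ended up 0.02 Å too long. Pd6-C1 moves from 2.06 Å at the start to 2.13 Å at the saddle point. The guess of 2.13 Å for Pd6-C1 at the transition state met the computed value. At the transition state Pd6-C3 measures 2.34 Å; it is 2.36 Å at the start and 2.81 Å at the end. Pd6-C4 is 2.15 Å at the saddle point and 2.09 Å at the end. C4-C3 comes to 1.42 Å in the transition state, against 1.36 Å at the start and 1.52 Å at the end. At the start Pd6-P2 is 2.39 Å, at the transition state 2.31 Å, at the end 2.27 Å. Pd6-P5 is 2.28 Å at the start, 2.30 Å at the saddle point and 2.36 Å at the end. OrbMol v2 imitates ωB97M-V/def2-TZVPD; a small network taught at that level on like steps corrected its electronic energies. Now for the energies. The measure is gas-phase electronic energy, from the starting form. The step needs a climb of 7.6 kcal/mol to the saddle point. The path began from one starting conformer. On the barrier the forecaster named 15.0 kcal/mol, which is 7.4 kcal/mol too high. Counted from the start, the final form is 15.2 kcal/mol lower. The forecast of -13.0 kcal/mol for end minus start lay 2.2 kcal/mol too high. The end form faces a barrier that comes to 22.8 kcal/mol for the way back.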